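`C/[N:1]=[CH:5]/[C:4](Cl)=[C:2](/C)[CH3:9]`

What does the group on C4 do to the barrier of this step, `C/[N:1]=[CH:5]/[C:4](Cl)=[C:2](/C)[CH3:9]>>C[NH:1]/[CH:5]=[C:4](/Cl)[C:2](C)=[CH2:9]`? Read the structure along its chain. The chain runs from N1 through C5 and C4 to C2, and C2 carries C9, a methyl carbon. H9 starts on C9 and ends on N1, so H9-N1 forms and H9-C9 breaks. Now follow the drawn bonds in between: C9-C2 rises to a double bond, C2-C4 drops to a single bond, C4-C5 rises to a double bond, and C5-N1 drops to a single bond.

In this member C4 bears a chlorine. The second member carries a cyclobutyl group there, a four-membered ring joined through one of its carbons, and nothing else is changed: `C/[N:1]=[CH:5]/[C:4](C1CCC1)=[C:2](/C)[CH3:9]>>C[NH:1]/[CH:5]=[C:4](/C1CCC1)[C:2](C)=[CH2:9]`. Where does that change sit? C4 stands two bonds from C9 and two bonds from N1. It exchanges no hydrogen, yet two of the drawn bonds that change end on it, and the varied group sits directly on that atom.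

You have three open questions. How high is the barrier in each member? How does H9 stand between C9 and N1 at each transition state? Where does each step end?

Take the barrier. The level is ωB97M-V/def2-TZVP//B3LYP-D3(BJ)/def2-SVP in the gas phase and the energies are given in electronic energy, unless something else is named; a barrier is counted from the reactant at its lowest located minimum. Compare the two members and you find that from the cyclobutyl member to the chloro member the barrier in electronic energy above the reactant at its lowest located minimum at ωB97M-V/def2-TZVP//B3LYP-D3(BJ)/def2-SVP in the gas phase goes up by 2.3 kcal/mol, from 27.7 kcal/mol to 30.0 kcal/mol.

Now look at H9 itself. The bond orders are of Wiberg's kind, in the IAO basis, at B3LYP-D3(BJ)/def2-SVP. H9 has C9 on one side and N1 on the other: how far has each of the two bonds come? H9-C9 and H9-N1 are about equally far along at the transition state of the chloro member. The cyclobutyl member comes next: H9-C9 and H9-N1 are about equally far along at the transition state of the cyclobutyl member. And where on the path does the saddle point lie? The transition state is central in both members. What about the evenness of the bond changes? Lay the two structures side by side and you find that the two members are about the same in the mean share of their change in bond order that the two forming and breaking bonds have made, the share of its change in bond order that H9-N1 has made, the share of its change in bond order that H9-C9 has made and the synchronicity, all at the transition state.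

That leaves the end of the path. Where does each step stop, measured from its reactant? The reaction energy in electronic energy between the reactant and the product, each at its lowest located minimum at ωB97M-V/def2-TZVP//B3LYP-D3(BJ)/def2-SVP in the gas phase for the cyclobutyl member, 1.4 kcal/mol, is lower than that for the chloro member, 4.3 kcal/mol. How far does the effect on the barrier hang on the method? You can judge that for yourself: the barrier in electronic energy above the reactant at its lowest located minimum at B3LYP-D3(BJ)/def2-SVP in the gas phase for the cyclobutyl member, 23.8 kcal/mol, is lower than that for the chloro member, 26.2 kcal/mol.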